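In `C(/c1cc(C)[c:7]([O-:5])c(c1)C)=C\c1c(c2ccc(cc2n(c1=O)C)N)C.c1cc(ccc1F)[CH2:8][Br:3]>>n1(C)c2cc(N)ccc2c(c(/C=C/c2cc([c:7](c(c2)C)[O:5][CH2:8]c2ccc(cc2)F)C)c1=O)C.[Br-:3]`, the substrate carries the formal negative charge on O5. O5 sits on C7, a ring carbon whose two neighbouring ring carbons each bear a methyl group, and a carbon-carbon double bond para to C7 joins this ring to a fused bicyclic unit. In the fluorobenzyl bromide, C8 is a methylene carbon bonded to Br3 and to a benzene ring with fluorine para to C8. The step is a displacement of halide from an alkyl halide by an aryloxide. As drawn, the O5-C8 bond forms and the C8-Br3 bond breaks, and Br3 appears on the right as bromide. Four questions are open. How long are these two bonds at the transition state? What bond order does each carry there? Which partner gives up charge? How large is the barrier?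

The reactant side has C8-Br3 at 1.98 Å in the path's first minimum. The saddle point shows O5-C8 of length 2.10 Å and C8-Br3 at 2.45 Å in the transition structure. In the product, O5 and C8 are joined, with an O5-C8 distance of 1.45 Å at the path's product end.

Throughout, GFN2-xTB yielded both the charges and the Wiberg bond orders. The optimised saddle point has an O5-C8 bond order of 0.27 at the saddle and a C8-Br3 bond order of 0.48. C7-O5 is drawn single on both sides of the reaction, and the computed structure has a C7-O5 bond order of 1.33.

Which partner supplies the electrons? In the calculation, the substrate has given up charge at the saddle point, and the fluorobenzyl bromide has taken up charge at the transition state.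

What remains is the height of the step. Both energies and geometries stem from OrbMol v2 (a neural network potential). For this question, counting starts at the two partners' complex, with gas-phase electronic energy, except where stated. The calculation gives this step a barrier that comes to 12.9 kcal/mol. The path was traced from one starting conformer. The potential stands in for ωB97M-V with def2-TZVPD.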